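Let us look at what sits on the reacting atoms in `c1ccc([C:1]2=[CH:5]C[CH:9]=[CH:7]2)cc1.FC(F)[CH:4]=[O:2]>>FC(F)[C@H:4]1[C@H:5]2C[C@H:9]([CH:7]=[C:1]2c2ccccc2)[O:2]1`. A phenyl group sits on C1 of the five-membered ring, and C1 is bonded to C5 and C7. C5 and C9 are the two ends of the diene, linked through a methylene group. A difluoromethyl group sits on C4, the carbonyl carbon, and O2 is its oxygen.

As drawn, from left to right, this step is a hetero-Diels-Alder reaction of a diene with a heterodienophile.

Two bonds form, C5-C4 and C9-O2. C1-C7 rises to a double bond, while C5-C1, C7-C9 and C4-O2 drop to single bonds. The transition state we follow is the exo one, and its reacting atoms form a ring of six atoms.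

What would we guess from the drawing alone? The forecaster reasoned that the two fluorine atoms would pull electron density out of the carbonyl group. That pull should make C4 strongly electrophilic and should lower the empty carbonyl orbital. The aldehyde should then react thermally with the diene, over a barrier lower than that of an unactivated carbonyl group. The forecaster reasoned that a carbon-oxygen pi bond and a carbon-carbon pi bond would be traded for sigma bonds. That trade should release energy, but it should release less than an all-carbon case because the strong carbonyl pi bond would be lost. The bridged product should also pay some cost for its bicyclic shape. Conjugation of the new C1-C7 double bond with the phenyl group should give part of that back.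

Before any number, one convention: energies are given in electronic energy at ωB97M-V/def2-TZVP//B3LYP-D3(BJ)/def2-SVP in the gas phase and a barrier is counted from the separated molecules, unless something else is named. For the electronic energy the calculation gives a barrier that comes to 11.0 kcal/mol in electronic energy above the separated molecules at ωB97M-V/def2-TZVP//B3LYP-D3(BJ)/def2-SVP in the gas phase. The blind forecast of 21.0 kcal/mol for the barrier in electronic energy above the separated molecules at ωB97M-V/def2-TZVP//B3LYP-D3(BJ)/def2-SVP in the gas phase turned out 10.0 kcal/mol too high.

Now we walk through the kinds of energy. The first correction leaves us with a barrier that comes to 13.5 kcal/mol in electronic energy with zero-point energy above the separated molecules at ωB97M-V/def2-TZVP//B3LYP-D3(BJ)/def2-SVP in the gas phase. The enthalpy of activation is the heat content of the saddle point minus that of the reactants, with zero-point and thermal motion included. For this quantity we write down a barrier that comes to 12.5 kcal/mol in enthalpy above the separated molecules at ωB97M-V/def2-TZVP//B3LYP-D3(BJ)/def2-SVP in the gas phase. Free energy then brings a barrier that comes to 27.6 kcal/mol in free energy (harmonic, 1 atm) above the separated molecules at ωB97M-V/def2-TZVP//B3LYP-D3(BJ)/def2-SVP in the gas phase. The treatment of the low modes gives a barrier that comes to 27.9 kcal/mol in free energy (low modes after Grimme, 1 atm) above the separated molecules at ωB97M-V/def2-TZVP//B3LYP-D3(BJ)/def2-SVP in the gas phase. The standard state is the last item, and it takes us to a barrier that comes to 26.0 kcal/mol in free energy (low modes after Grimme, 1 M) above the separated molecules at ωB97M-V/def2-TZVP//B3LYP-D3(BJ)/def2-SVP in the gas phase. Beside it we write a barrier that comes to 25.7 kcal/mol in free energy (harmonic, 1 M) above the separated molecules at ωB97M-V/def2-TZVP//B3LYP-D3(BJ)/def2-SVP in the gas phase.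

Now the zero of the count. The two molecules can also start from the complex that they form, and from there we find a barrier that comes to 16.3 kcal/mol in electronic energy above the complex of the two partners at ωB97M-V/def2-TZVP//B3LYP-D3(BJ)/def2-SVP in the gas phase. For the free energy we last named, the same zero yields a barrier that comes to 19.3 kcal/mol in free energy (low modes after Grimme, 1 M) above the complex of the two partners at ωB97M-V/def2-TZVP//B3LYP-D3(BJ)/def2-SVP in the gas phase. Counted from the complex of the two partners the barrier in electronic energy at B3LYP-D3(BJ)/def2-SVP in the gas phase is 9.5 kcal/mol higher than counted from the separated molecules. The depth of the complex is no sharp number here: in a double-zeta basis close partners borrow each other's basis functions, and that lowers both the complex and the transition state by a few kcal/mol against the separated molecules.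

Where does the step lead? The path closes with a reaction energy that comes to -15.1 kcal/mol in electronic energy between the minima at the two ends of the path at ωB97M-V/def2-TZVP//B3LYP-D3(BJ)/def2-SVP in the gas phase. We also note a reaction energy that comes to -10.3 kcal/mol in electronic energy between the minima at the two ends of the path at B3LYP-D3(BJ)/def2-SVP in the gas phase. The two sides, taken apart, show a reaction energy that comes to -20.4 kcal/mol in electronic energy between the separate, relaxed molecules of the two sides at ωB97M-V/def2-TZVP//B3LYP-D3(BJ)/def2-SVP in the gas phase. The blind forecast of -13.0 kcal/mol for the reaction energy in electronic energy between the separate, relaxed molecules of the two sides at ωB97M-V/def2-TZVP//B3LYP-D3(BJ)/def2-SVP in the gas phase turned out 7.4 kcal/mol too high.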